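The structures come first: `CC[N:6]=[N+:5]=[N-:8].CCC[C:2]#[C:9]C>>CCC[c:2]1[n:8][n:5][n:6](CC)[c:9]1C`. The forecaster pictured both new bonds forming in a single transition state. As drawn, from left to right, this step is a 1,3-dipolar cycloaddition of an azide to an alkyne. Partner A is `CC[N:6]=[N+:5]=[N-:8]`, which bears N5, N6 and N8, and partner B is `C[C:9]#[C:2]CCC`, which bears C2 and C9.

The core of partner A is a chain of three nitrogen atoms, N6, N5 and N8, drawn with a formal positive charge on N5 and a formal negative charge on N8, and N6 carries an ethyl group. Partner B holds a triple bond between C2 and C9, with a propyl group on C2 and a methyl group on C9. Each carbon of the triple bond bears one alkyl group, so neither end carries a hydrogen. Two bonds form, N6-C9 and N8-C2. The ethyl-bearing nitrogen thus meets the methyl-bearing carbon, and the terminal nitrogen meets the propyl-bearing carbon. N5 gains no new partner: it stands between N6 and N8 in the ring just as it does in the chain. The drawn product is a ring of five atoms, running C2, N8, N5, N6, C9 and back to C2, and every alkyl group stays on the atom that carried it.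

With only alkyl groups on the reacting atoms, the forecaster judged that no strong donor or acceptor would bias the reacting pi systems. It reasoned that the alkyne would be unactivated and that this azide and this alkyne would make a sluggish pair. The forecaster expected a barrier on the high side, counted from the complex of the two partners. At the transition state both forming bonds should be long and alike. The forecaster reasoned that the two partners would have only begun to bend by then. The forecaster mistook N8 for the more nucleophilic end, which in an azide is the substituted nitrogen, here N6. It expected N8-C2 to be marginally shorter than N6-C9 for that reason. The forecaster concluded that a high barrier and long bonds that had clearly started to form would place the transition state centrally along the path.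

What the calculation gives can now be taken point by point, starting with the height of the climb. As to energies, unless the sentence names something else, read every energy as electronic energy at ωB97M-V/def2-TZVP on geometries from B3LYP-D3(BJ)/def2-SVP in the gas phase and every barrier as measured from the complex of the two partners. One set of structures, the saddle point and the minima on both sides as optimised at B3LYP-D3(BJ)/def2-SVP, gives a barrier in electronic energy above the complex of the two partners in the gas phase of 21.4 kcal/mol at B3LYP-D3(BJ)/def2-SVP, 21.9 kcal/mol at B3LYP/6-31G(d), 26.0 kcal/mol at M06-2X/6-311+G(d,p), 27.3 kcal/mol at ωB97X-D/def2-TZVP and 25.2 kcal/mol at ωB97M-V/def2-TZVP. The blind forecast of 28.0 kcal/mol for the barrier in electronic energy above the complex of the two partners at ωB97M-V/def2-TZVP//B3LYP-D3(BJ)/def2-SVP in the gas phase came out 2.8 kcal/mol too high. Taken from end to end, the step has a reaction energy of -69.8 kcal/mol between the minima at the two ends of the path, in electronic energy at ωB97M-V/def2-TZVP//B3LYP-D3(BJ)/def2-SVP in the gas phase.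

The geometry of the transition state comes next, bond by bond. One forming bond joins the ethyl-bearing nitrogen to the methyl-bearing carbon. The optimised structure has N6-C9 at 2.23 Å at the transition state. The forecast of 2.24 Å for N6-C9 came out 0.01 Å too long, which counts as a hit. The other forming bond joins the terminal nitrogen to the propyl-bearing carbon. The same structure has N8-C2 at 2.16 Å. The forecast of 2.17 Å for N8-C2 came out 0.01 Å too long, which counts as a hit. Set side by side, N6-C9 at the transition state, 2.23 Å, is longer than N8-C2, 2.16 Å. The ring itself then has N6-C9 at 1.37 Å at the product end of the path and N8-C2 at 1.37 Å.

What of the frontier orbitals of the two partners? Partner A has the HOMO of partner A at -7.0 eV at B3LYP-D3(BJ)/def2-SVP and the LUMO of partner A at -0.7 eV at B3LYP-D3(BJ)/def2-SVP. Partner B has the HOMO of partner B at -6.7 eV at B3LYP-D3(BJ)/def2-SVP and the LUMO of partner B at 1.2 eV at B3LYP-D3(BJ)/def2-SVP. The gap from the HOMO of partner B to the LUMO of partner A at B3LYP-D3(BJ)/def2-SVP, 6.0 eV, is smaller than the gap from the HOMO of partner A to the LUMO of partner B at B3LYP-D3(BJ)/def2-SVP, 8.2 eV.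

For the charges and bond orders that remain, by bond order is meant the Wiberg bond order in the IAO basis, by charge the IAO charge, at B3LYP-D3(BJ)/def2-SVP. How much charge has passed between the partners at the transition state? Partner B has given up 0.03 e of charge at the transition state, and partner A has taken up 0.03 e of charge at the transition state.

How far have the bonds themselves come? The two new bonds stand at an N6-C9 bond order of 0.25 at the transition state and an N8-C2 bond order of 0.30. Within the partners, the calculation has an N6-N5 bond order of 1.46, an N5-N8 bond order of 2.10 and a C9-C2 bond order of 2.47. N6-C9 has made 20% of its change in bond order, and N8-C2 has made 22% of its change in bond order. The two forming bonds have made 21% of their change in bond order on average. The two forming bonds share a synchronicity of 0.95 at the transition state. N8-C2 and N6-C9 are about equally far along at the transition state. As to the place of the saddle point on the path, the blind forecast that the transition state would be central does not hold: the saddle point is early.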